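What barrier does the calculation give for the addition of `C[C:8](=O)[OH:7]` across the double bond of `C/[CH:1]=[CH:5]\N`, and how far does that number differ from level to level?

At the saddle point the bonds change in a ring of four atoms: C8, O7, C1 and C5. The molecule `C[C:8](=O)[OH:7]` brings C8 and O7, which it holds joined, and `C/[CH:1]=[CH:5]\N` brings C1 and C5, the two carbons of its double bond. Reading the drawn structures, C8-C5 forms, O7-C1 forms, C8-O7 breaks and C1-C5 drops to a single bond. In the product `C[C:8](=O)[C@@H:5](N)[C@@H:1](C)[OH:7]`, C1 carries the methyl group and the hydroxyl group with O7, which keeps its hydrogen, while C5 carries the amino group and C8, which keeps its methyl group and its carbonyl oxygen.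

The saddle point and the minima on both sides were optimised at B3LYP-D3(BJ)/def2-SVP, the geometry's own level, and the other two levels here are single points on those geometries. Two questions are open. What does going to each of the other levels do to the barrier? And what height does the barrier have at each level?

What follows is electronic energy at B3LYP-D3(BJ)/def2-SVP in the gas phase wherever nothing else is named, with each barrier counted from the separated molecules. For the level with the same basis set, going from B3LYP-D3(BJ)/def2-SVP to B3LYP/def2-SVP//B3LYP-D3(BJ)/def2-SVP, in electronic energy in the gas phase, raises the barrier, counted from the separated molecules, by 6.1 kcal/mol. With another functional and another basis set, going from B3LYP-D3(BJ)/def2-SVP to M06-2X/def2-TZVP//B3LYP-D3(BJ)/def2-SVP, in electronic energy in the gas phase, raises the barrier, counted from the separated molecules, by 5.7 kcal/mol.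

What remains is the height itself, with the geometry's own level named at the head. Keeping the structures of the saddle point and of the minima on both sides as B3LYP-D3(BJ)/def2-SVP gave them, the barrier in electronic energy above the separated molecules in the gas phase is 56.7 kcal/mol at B3LYP-D3(BJ)/def2-SVP, 62.8 kcal/mol at B3LYP/def2-SVP and 62.4 kcal/mol at M06-2X/def2-TZVP.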